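Look at `CCC(=O)/[CH:8]=[CH:4]/[CH2:6][N+:3](C)(C)[O-:7]>>CCC(=O)[C@H:8]([CH:4]=[CH2:6])[O:7][N:3](C)C` and start with what sits at the reacting atoms. As drawn, from left to right, this step is a [2,3]-Meisenheimer rearrangement of an allylic amine oxide. What does C8 carry on the left? It has a hydrogen, a propanoyl group attached through its carbonyl carbon, and a double bond to C4. C4 bears a hydrogen and is bonded to C6, a methylene carbon. And what is at the other end? C6 is bonded to N3, a nitrogen with a formal positive charge and two methyl groups, and N3 also holds O7, which has the formal negative charge. Which bonds change? Read the labels on both sides and you find that the new bond C8-O7 forms and that C6-N3 breaks. C8-C4 drops to a single bond, and C4-C6 rises to a double bond. What is new on the right? C8 is now a stereocentre bearing O7 and a vinyl group, C6 is the terminal methylene of that vinyl group, and N3 is a neutral nitrogen. Electronic energies in the gas phase, barriers from the reactant at its lowest located minimum; both levels on geometries from B3LYP-D3(BJ)/def2-SVP. The barrier of this step: 21.1 kcal/mol at M06-2X/def2-TZVP; 19.6 kcal/mol at ωB97M-V/def2-TZVP; the move, -1.5 kcal/mol. For that change the class's median is -1.5 kcal/mol over 33 steps computed alike; eight of ten lie between -1.9 kcal/mol and +0.2 kcal/mol; this step lies inside that span. The class moves by -1.5 kcal/mol in the median, by less than its allowance; on a single step the median may help or not; for a next step computed alike expect the barrier at ωB97M-V/def2-TZVP within 1.7 kcal/mol of its barrier at M06-2X/def2-TZVP plus the class's median: of the steps counted, eight of ten or more bear that out. Left as it stands, this step's 21.1 kcal/mol at M06-2X/def2-TZVP lies 1.5 kcal/mol from its barrier at ωB97M-V/def2-TZVP; adding the median gives 19.6 kcal/mol and leaves 0.0 kcal/mol: within the allowance. The 33 steps counted include this step.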